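Let us put the step on the board: `C[CH:9]([CH3:2])[S@:8](C)=[N:4]C(=O)c1ccoc1>>C[CH:9]=[CH2:2].C[S:8][NH:4]C(=O)c1ccoc1`.

We begin with the bonds. H2-N4 has to form, H2-C2 has to break, and C9-S8 has to break. C2-C9 rises to a double bond, as the alkene on the right of the drawing shows, and N4-S8 drops to a single bond. On the left, S8 carries a methyl group, C9 and N4, and N4 carries a carbonyl group joined to a five-membered ring with one oxygen in it. C9 carries two methyl carbons, and C2 is the one that gives up H2. On the right, sulfur and nitrogen are still joined, now in the second product.

As drawn, from left to right, this step is a syn elimination of a sulfilimine over five centres, the nitrogen taking the beta hydrogen, giving an alkene and a sulfenamide.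

Now we turn to the saddle point between those two sides. We locate it and the minima on both sides at B3LYP-D3(BJ)/def2-SVP in gas phase, and every other level on our board is a single point on those structures. Here the level is B3LYP-D3(BJ)/def2-SVP in the gas phase, energies are told in electronic energy and a barrier is measured from the reactant at its lowest located minimum, save where something else is named.

The questions are plain. How high does this saddle point stand above the reactant? How far apart do the levels place that barrier? And where do the two sides of the drawing stand relative to each other at each level?

We start with B3LYP/def2-SVP, whose name shares its functional and its basis set with the geometry's own level. Going from B3LYP-D3(BJ)/def2-SVP to B3LYP/def2-SVP//B3LYP-D3(BJ)/def2-SVP, in electronic energy in the gas phase, moves the barrier, counted from the reactant at its lowest located minimum, by 0.4 kcal/mol: the two values count as about the same. The next name on the board, PBE0-D3(BJ)/def2-TZVP, carries another functional and another basis set. Going from B3LYP-D3(BJ)/def2-SVP to PBE0-D3(BJ)/def2-TZVP//B3LYP-D3(BJ)/def2-SVP, in electronic energy in the gas phase, raises the barrier, counted from the reactant at its lowest located minimum, by 6.4 kcal/mol.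

Now for the barriers themselves, in that same order, with the geometry's own level at the head. The barrier in electronic energy above the reactant at its lowest located minimum in the gas phase, always with the saddle point and the minima on both sides as optimised at B3LYP-D3(BJ)/def2-SVP, comes to 23.5 kcal/mol at B3LYP-D3(BJ)/def2-SVP, 23.1 kcal/mol at B3LYP/def2-SVP and 29.9 kcal/mol at PBE0-D3(BJ)/def2-TZVP.

That leaves the two sides of the drawing, taken apart as separate molecules. The geometry's own level gives a 0.8 kcal/mol reaction energy between the separate, relaxed molecules of the two sides, in electronic energy at B3LYP-D3(BJ)/def2-SVP in the gas phase. The first single point carries a -7.1 kcal/mol reaction energy between the separate, relaxed molecules of the two sides, in electronic energy at B3LYP/def2-SVP//B3LYP-D3(BJ)/def2-SVP in the gas phase. The second single point carries an 8.3 kcal/mol reaction energy between the separate, relaxed molecules of the two sides, in electronic energy at PBE0-D3(BJ)/def2-TZVP//B3LYP-D3(BJ)/def2-SVP in the gas phase.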